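Notes on one pair, the trifluoromethoxy member first, `CC[B:2](CC)[CH2:3]/[CH:9]=[CH:4]/OC(F)(F)F>>CC[B:2](CC)[C@@H:4](OC(F)(F)F)[CH:9]=[CH2:3]`, then the cyanomethyl member, `CC[B:2](CC)[CH2:3]/[CH:9]=[CH:4]/CC#N>>CC[B:2](CC)[C@H:4](CC#N)[CH:9]=[CH2:3]`. Taken from left to right as drawn, the one reaction is a 1,3-borotropic shift of an allylboron compound and so is the other.

Same in both: B2 with its two ethyl groups, attached to a chain of three carbons, C3, C9 and C4. On the left-hand side of each member, the chain is an alkene with a methylene carbon, C3, at the boron end, and C9 and C4 are the alkene carbons. On the right-hand side of each, the chain is a vinyl group with C3 as its terminal carbon, and C4 is a stereocentre. The right-hand side has the new bond B2-C4, and B2-C3 is lost. C3-C9 rises to a double bond, and C9-C4 drops to a single bond. The one group that is changed stands on C4: the trifluoromethoxy member has trifluoromethoxy there, joined through its oxygen, and the cyanomethyl member has cyanomethyl, joined through its methylene carbon, which carries the cyano group. On both sides the group is directly on C4, an atom whose bonds change. On the left-hand side, C4 is the end of the chain opposite B2; on the right-hand side, C4 holds both the group and B2.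

The reaction energies compared are electronic ones, from the single level B3LYP-D3(BJ)/def2-SVP; the four numbers rest on the structures optimised in the gas phase; which member has the lower, that is the more negative, reaction energy is said only for differences above 1.0 kcal/mol; both reaction energies are defined alike: the difference between the reactant and the product, each at its lowest located minimum, with the left-hand side subtracted. The trifluoromethoxy member has a reaction energy of 0.5 kcal/mol in the gas phase, the cyanomethyl member one of 1.6 kcal/mol; the two differ by 1.1 kcal/mol, with the trifluoromethoxy member the lower. In a conductor-like polarizable continuum model of acetonitrile the reaction energy of the trifluoromethoxy member is -0.1 kcal/mol and that of the cyanomethyl member 1.5 kcal/mol; the trifluoromethoxy member's reaction energy is the lower of the two, by 1.6 kcal/mol. The difference, the cyanomethyl member's reaction energy less the trifluoromethoxy member's, is what a formal exchange would cost or give: the cyanomethyl member's reaction forwards together with the trifluoromethoxy member's backwards. Putting the conductor-like model of acetonitrile in place of the gas phase shifts the trifluoromethoxy member's reaction energy by -0.6 kcal/mol and the cyanomethyl member's by -0.1 kcal/mol; that takes the difference from +1.1 kcal/mol to +1.6 kcal/mol: a change of 0.5 kcal/mol. For this class the count runs over 88 pairs, which draw on 89 reactions: the median shift of a reaction energy is 0.3 kcal/mol in size, the median change of a difference 0.4 kcal/mol; eight in ten differences change by 0.7 kcal/mol or less; a lower member is named in the gas phase in 69 pairs; in the conductor-like model of acetonitrile that member stays lower in 68, gives way in none, and the call is too close in 1; this pair is part of that count. For one more pair from the class, no correction is applied: the difference in the gas phase is taken over in the conductor-like model of acetonitrile, and eight times out of ten that misses by 0.7 kcal/mol or less; of the 69 ranked pairs the ranking survives in 68; in this class one reaction energy alone shifts no more than a difference changes: 0.3 kcal/mol against 0.4 kcal/mol in the median; the accuracy of the continuum model is not what these counts test. Held against that rule, this pair's difference changes by 0.5 kcal/mol, within the rule's 0.7 kcal/mol; the ranking is the same both times: the trifluoromethoxy member lies lower in the gas phase and in the conductor-like model of acetonitrile.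

How often such an estimate holds was counted on some computed cases of the class; for further cases it may hold less often.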